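The reactant end of the path is the left side of this reaction, with every bond still as drawn: `C1CC1[N+:9](=[CH2:6])[O-:5].COC[CH:8]=[S:4]>>COC[C@H:8]1[O:5][N:9](C2CC2)[CH2:6][S:4]1`. The step drawn here, read from left to right, is a 1,3-dipolar cycloaddition of a nitrone to a thiocarbonyl group. The nitrone is `[CH2:6]=[N+:9]([O-:5])C1CC1`. Its central atom N9 carries a formal positive charge and a three-membered carbon ring; it is double-bonded to the methylene carbon C6 and single-bonded to O5, which carries a formal negative charge. The thiocarbonyl partner is `COC[CH:8]=[S:4]`. Its carbon C8 bears one hydrogen and the methoxymethyl group, and it is double-bonded to the sulfur S4.

The right side of the reaction holds one molecule, `COC[C@H:8]1[O:5][N:9](C2CC2)[CH2:6][S:4]1`. Two new bonds are drawn there, C6-S4 and O5-C8. They join the two partners into a ring of five atoms, which runs from O5 through N9, C6 and S4 to C8 and back to O5. C6-N9 drops to a single bond, and S4-C8 drops to a single bond. N9 now carries no formal charge, nor does O5, and the three-membered ring stays on N9 outside the new ring. C8 keeps its methoxymethyl group and is a stereocentre as drawn.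

Numbers now enter the account: here the level is B3LYP-D3(BJ)/def2-SVP in the gas phase, energies are told in electronic energy and a barrier is measured from the complex of the two partners, save where something else is named. By bond order is meant the Wiberg bond order in the IAO basis. What separates S4 from C6 and O5 from C8 near the start of the stretch, and what does the energy show there? Once 2% of the stretch of the path in which the bonds change lies behind, the electronic energy at B3LYP-D3(BJ)/def2-SVP in the gas phase has come to 0.6 kcal/mol above the complex of the two partners; C6-S4 measures 2.85 Å (bond order 0.12), O5-C8 measures 2.39 Å (0.15).

The next question is the height of the climb. How high is the transition state? The calculation finds a 2.2 kcal/mol barrier at B3LYP-D3(BJ)/def2-SVP in the gas phase, in electronic energy, above the complex of the two partners. Beside it stands a 3.7 kcal/mol barrier at ωB97M-V/def2-TZVP//B3LYP-D3(BJ)/def2-SVP in the gas phase, in electronic energy, above the complex of the two partners.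

The reacting atoms O5, N9, C6, S4 and C8 form a ring of five atoms at the transition state, and it is exo: the methoxymethyl group on C8, the partner's thiocarbonyl carbon, points away from the dipole's middle atom, N9. Where on the stretch does this transition state lie? 41% of the stretch of the path in which the bonds change lies before the transition state. And how far have C6-S4 and O5-C8 changed there? The two forming bonds have made 31% of their change in bond order at the transition state, on average: by that measure (under 40% early, over 60% late) it is early; where it lies on the way, in per cent of the stretch, is another measure. The path has a single stage.

And near the close of the stretch, what do C6-S4 and O5-C8 measure? Once 99% of the stretch of the path in which the bonds change lies behind, the electronic energy at B3LYP-D3(BJ)/def2-SVP in the gas phase has come to 14.8 kcal/mol below the complex of the two partners; C6-S4 measures 1.97 Å (bond order 0.87), O5-C8 measures 1.48 Å (0.90). At 99% of that stretch the path is not yet at its end: the energy there lies 2.6 kcal/mol above the minimum at the product end of the path. The step as a whole has a -17.4 kcal/mol reaction energy at B3LYP-D3(BJ)/def2-SVP in the gas phase, in electronic energy, between the minima at the two ends of the path.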